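`C[C:9](=[C:10]=O)[CH:8]=[C:12](C)C>>C[C:9]12[C:10](=O)[CH:8]1[C:12]2(C)C` is the first reaction and `[CH3:5][C:2]#[C:11][CH:7]=[O:1]>>[OH:1][CH:7]=[C:11]=[C:2]=[CH2:5]` is the second reaction. Do their two barriers keep their order, and their distance from one another, on the way from electronic energy to free energy?

What does the first reaction start from? `C[C:9](=[C:10]=O)[CH:8]=[C:12](C)C` is a ketene with an alkene attached to it. C10 is the ketene carbon, doubly bonded both to the oxygen and to C9. C9 bears a methyl group and is joined by a single bond to C8, a carbon with one hydrogen. C8 is doubly bonded to C12, and C12 bears two methyl groups. The chain of named atoms runs from C10 through C9 and C8 to C12. It holds seven carbons and one oxygen when the methyl groups are counted in.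

Which bonds change in this molecule? C9-C12 forms and C8-C10 forms. C9-C10 drops to a single bond, and C12-C8 drops to a single bond. The carbon-oxygen double bond is drawn alike at the start and at the end, and every hydrogen stays on the carbon that held it.

What is there at the end that was not there at the start? The product `C[C:9]12[C:10](=O)[CH:8]1[C:12]2(C)C` is bicyclic. It has two three-membered rings where the starting molecule was an open chain. One ring runs through C9, C10 and C8 and contains the carbonyl carbon. The other runs through C9, C8 and C12 and contains the carbon with the two methyl groups. The two rings share the edge between C9 and C8. The ketene has become a ketone within a ring.

What does the second reaction start from? `[CH3:5][C:2]#[C:11][CH:7]=[O:1]` is an aldehyde with an alkyne next to it. C5 is a methyl carbon, and H5 is one of its three hydrogens. C5 is singly bonded to C2, C2 is triply bonded to C11, and C11 is singly bonded to the aldehyde carbon C7, which is doubly bonded to O1. The molecule has four carbons and one oxygen in one unbranched chain.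

Which bonds change there? O1-H5 forms and C5-H5 breaks: the hydrogen goes from one end of the chain to the other. C5-C2 rises to a double bond, C2-C11 drops from a triple to a double bond, C11-C7 rises to a double bond, and C7-O1 drops to a single bond. At the transition state the reacting atoms form a ring of six atoms.

What is new at the end? The product `[OH:1][CH:7]=[C:11]=[C:2]=[CH2:5]` has a hydroxyl group on C7 in place of the aldehyde. From C7 through C11 and C2 to C5 it has three carbon-carbon double bonds in a row. C5 is now a methylene end. The chain is still open, with no ring in the drawn product.

Where are the two alike, and where not, read off the drawings? Each is an isomerisation that keeps every atom. Each starts from an unsaturated chain with a carbon-oxygen double bond at its end. One closes rings and leaves its carbonyl group in place. The other moves a hydrogen along an open chain and turns its carbonyl group into a hydroxyl group. The two also differ in their count of carbons and in their methyl groups. On the matter of hydrogen, one or more of the bonds that form or break in the second reaction end at a hydrogen atom, in the first reaction none does; both start from one molecule and end as one.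

At what level are the barriers taken, and from where are they counted? All barriers here stand at ωB97M-V/def2-TZVP on geometries from B3LYP-D3(BJ)/def2-SVP in the gas phase; each barrier is counted from the minimum at the reactant end of the path.

Where do the terms beyond the electronic energy come from? Zero-point and thermal terms come from the frequencies at B3LYP-D3(BJ)/def2-SVP, at 298.15 K.

How high is each barrier in each of the five kinds of energy? From electronic energy to free energy, the first reaction's barrier in kcal/mol reads 58.7, 56.9 (zero-point energy added), 56.6 (enthalpy), 57.7 (free energy, harmonic, 1 atm), 57.4 (free energy, low modes after Grimme, 1 M). For the second reaction, in kcal/mol: 61.7 in electronic energy, 58.9 with zero-point energy, 57.9 as an enthalpy, 60.8 as a free energy (harmonic, 1 atm), 60.2 as a free energy (low modes after Grimme, 1 M).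

What does zero-point energy do to each barrier? In the calculation, zero-point energy shifts the second reaction's barrier by -2.8 kcal/mol and the first reaction's by -1.8 kcal/mol; 1.0 kcal/mol lies between the two steps, and the lower one is the second reaction's.

And the step from enthalpy to free energy? From enthalpy to free energy (harmonic, 1 atm) the second reaction's barrier shifts by +2.9 kcal/mol and the first reaction's by +1.1 kcal/mol; 1.8 kcal/mol lies between the two steps, and the higher one is the second reaction's.

Where does each zero-point step stand among other computed reactions of its own sort? For the ketene, -1.8 kcal/mol is the first reaction's zero-point step; the 4,051 computed reactions from one molecule with no hydrogen among the atoms whose bonds form or break have a median of -1.8 kcal/mol, with the first tenth at -3.3 kcal/mol and the last at -0.8 kcal/mol: it lies between the two tenths. For the alkynyl aldehyde, the second reaction's zero-point step, -2.8 kcal/mol, lies between the first and the last tenth of the 2,900 computed reactions from one molecule with a hydrogen among the atoms whose bonds form or break: median -3.7 kcal/mol, first and last tenth -5.5 kcal/mol and -2.6 kcal/mol.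

What does the change of standard state do? Moving the standard state from 1 atm to 1 M leaves both free-energy barriers as they are: in each reaction one species goes in and one saddle point comes out.

That leads back to the opening question, on which the calculation finds this: counted as the first reaction's barrier less the second's, the gap is -3.0 kcal/mol in electronic energy and -2.8 kcal/mol in free energy (low modes after Grimme, 1 M): it has moved by less than 1.0 kcal/mol.

How does this pair stand among pairs of its kind? Here the zero-point step is the lower where a hydrogen is among the atoms whose bonds form or break, as in 81 of 100 pairs of this kind.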